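Look at what is drawn, class, and start with the groups at the reacting atoms: `C(C(C)(C)O)(O[C@H]1[C@H]2[C@H](OC(C)=O)[C@@H]([C@@]([C@H]1[C:5](=[CH2:4])C=O)(C=C)C)OC(=O)C2=C)=O.C1[CH:9]CCCC1>>[C@@H]1([C@@H]2C(=C)C(O[C@@H]([C@H]2OC(=O)C)[C@@](C)([C@H]1[C:5]([CH2:4][CH:9]1CCCCC1)C=O)C=C)=O)OC(=O)C(C)(O)C`. C4 is a methylene carbon, double-bonded to C5. C5 carries a formyl group and a ring carbon of the substrate. C9 is the radical carbon of the cyclohexyl radical. Which bonds change? C4-C9 forms, and C5-C4 turns into a single bond. The drawing shows an addition of a carbon radical at the methylene end of an alkene that bears a carbonyl group.

What would you expect from these structures alone? The forecaster reasoned that the radical left on C5 should be strongly stabilised by the formyl group. It expected a clearly exothermic step with an early transition state. It also reasoned that the high-lying orbital of the alkyl radical should interact well with the low-lying acceptor orbital of the enal. The forecaster argued that a barrier counted from the bound partners should include the loss of some of their attraction. It also thought that an activated acceptor should push the forming bond slightly longer than a simple alkene would.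

So what does the transition state look like? At the transition state you find C4-C9 measuring 2.36 Å at the transition state. The forecast of 2.33 Å for C4-C9 came out 0.03 Å too short. And the old double bond? The calculation shows a C5-C4 distance of 1.33 Å at the path's reactant end, C5-C4 at 1.36 Å at the saddle and C5-C4 at 1.50 Å at the path's product end.

Now, what is the barrier? Barriers count from the complex of both partners, as gas-phase electronic energy. A neural network potential named OrbMol v2 supplied the energies and coordinates. The computation finds a 4.7 kcal/mol barrier. The blind guess of 7.0 kcal/mol for the barrier proved 2.3 kcal/mol too high. And the energy balance of the step? Here you have a reaction energy of -30.7 kcal/mol from one end of the path to the other. The barrier is counted from one arrangement and conformer of the partners, and a lower one may exist. The potential mimics ωB97M-V/def2-TZVPD.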